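Student: What happens, bond by bond, in `CCC[C:9]([C-:5](C#N)[N+:2](C1CC1)=[CH2:6])=[O:4]>>CCC[C:9]1=[C:5](C#N)[N:2](C2CC2)[CH2:6][O:4]1`, and how high is the climb?

Tutor: One bond has to be made, C6-O4, and none has to break. Around it the drawing rearranges: N2-C6 drops to a single bond, C9-O4 drops to a single bond, and C5-C9 rises to a double bond. As drawn, from left to right, this step is a ring closure of an acyl azomethine ylide to a 4-oxazoline.

Now look at what sits on the reacting atoms. C6 is a methylene end, doubly bonded to N2, and N2 bears the plus sign and a cyclopropyl group. C5 bears the minus sign and a cyano group. C9 holds a propyl group and is doubly bonded to O4. Follow the atoms round the drawn product and you count a five-membered ring with one oxygen and one nitrogen in it. There, O4 is joined to both C6 and C9, and N2 is joined to both C5 and C6.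

Before we measure anything, a word on the yardstick: the bond orders are of Wiberg's kind, in the IAO basis and the charges are IAO charges, at B3LYP-D3(BJ)/def2-SVP.

Several questions stand open. How long is the new bond at the saddle point? How far has it come there, and what has happened along the rest of the ring? What becomes of the charge on its two atoms? How high is the barrier, and where does the step end?

Start with the distance. The optimised structures have C6-O4 at 2.04 Å at the transition state and C6-O4 at 1.45 Å at the product end of the path.

Next, the bond orders. The new bond shows a C6-O4 bond order of 0.36 at the transition state. Along the ring stand a C5-C9 bond order of 1.33, an N2-C6 bond order of 1.45 and a C9-O4 bond order of 1.46. C6-O4 has made 33% of its change in bond order.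

Turn to the charges. For the carbon end, the calculation has -0.19 e on C6 at the reactant end of the path, then -0.02 e on C6 at the transition state. For the oxygen end, it has -0.48 e on O4 at the reactant end of the path, then -0.44 e on O4 at the transition state.

So where on the path does the saddle point lie? This is an early transition state. The path has a single stage.

That leaves the energies. The setting, unless another is named: electronic energy, ωB97M-V/def2-TZVP//B3LYP-D3(BJ)/def2-SVP, the gas phase, with a barrier measured from the reactant at its lowest located minimum. The climb comes out as a barrier of 7.6 kcal/mol at ωB97M-V/def2-TZVP//B3LYP-D3(BJ)/def2-SVP in the gas phase, in electronic energy, above the reactant at its lowest located minimum.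

Does surrounding the molecule with a continuum move that number? Going from the gas phase to the SMD (solvation model based on density) continuum model of acetonitrile at B3LYP-D3(BJ)/def2-SVP, in electronic energy, moves the barrier, counted from the reactant at its lowest located minimum, by 0.2 kcal/mol: the two values count as about the same.

And where does the step end? The path closes with a -12.4 kcal/mol reaction energy at ωB97M-V/def2-TZVP//B3LYP-D3(BJ)/def2-SVP in the gas phase, in electronic energy, between the reactant and the product, each at its lowest located minimum.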